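When `C=[N+]([O-])C1CC1` meets `CC(C)=C[N+](=O)[O-]`, what barrier does each of the four possible additions have, and what goes with the barrier?

The dipole `C1CC1[N+:5](=[CH2:1])[O-:7]` has a cyclopropyl ring on its middle atom N5, which also bears the methylene carbon C1 through a double bond and the oxygen O7 through a single bond, with a formal positive charge on N5 and a formal negative charge on O7. The alkene `C[C:3](C)=[CH:4][N+](=O)[O-]` has two methyl groups on C3, while C4, the other end of its double bond, bears one hydrogen and the nitro group. Each product is a ring of five atoms holding C1, N5, O7, C3 and C4, so the two ends of the dipole must pair with the two alkene carbons, and there are two ways to do this. In one orientation C1-C3 and O7-C4 form: the nitro-bearing carbon is then bonded to oxygen, and the product is `C[C:3]1(C)[CH2:1][N:5](C2CC2)[O:7][C@H:4]1[N+](=O)[O-]`. In the other C1-C4 and O7-C3 form: the nitro-bearing carbon is then bonded to carbon, and the product is `C[C:3]1(C)[O:7][N:5](C2CC2)[CH2:1][C@@H:4]1[N+](=O)[O-]`. In both, C1-N5 drops to a single bond and C3-C4 drops to a single bond. Each orientation can be reached exo or endo, with nitro as the reference group, which gives four named paths: the exo nitro-bearing carbon at oxygen path, the exo nitro-bearing carbon at carbon path, the endo nitro-bearing carbon at oxygen path and the endo nitro-bearing carbon at carbon path.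

The forecaster reasoned that C1 would prefer the nitro-bearing carbon C4, mistaking that carbon for the electron-poor end of the alkene, which is in fact C3. It reasoned that O7 would bond readily to C3 with a partial positive charge there stabilized by the two methyl groups. The reverse pairing should force C1 onto the substituted carbon C3 and place O7 next to the nitro group. The forecaster expected that both nitro-bearing carbon at carbon paths would lie below both nitro-bearing carbon at oxygen paths. The forecaster thought that the endo approach would give the nitro group a stabilizing contact with the dipole in the carbon orientation. It expected that endo would lie below exo for the carbon paths. The endo approach should push the nitro group toward the cyclopropyl side in the oxygen orientation. It expected that exo would lie below endo for the oxygen paths.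

Unless the sentence names something else, read every energy as electronic energy at ωB97M-V/def2-TZVP on geometries from B3LYP-D3(BJ)/def2-SVP in the gas phase and every barrier as measured from the separated molecules. On the order of the four paths, the blind forecast that the barriers would rise in the order the endo nitro-bearing carbon at carbon path, the exo nitro-bearing carbon at carbon path, the exo nitro-bearing carbon at oxygen path and the endo nitro-bearing carbon at oxygen path holds: in rising order of the barrier in electronic energy above the separated molecules at ωB97M-V/def2-TZVP//B3LYP-D3(BJ)/def2-SVP in the gas phase: the endo nitro-bearing carbon at carbon path, 8.0 kcal/mol; the exo nitro-bearing carbon at carbon path, 9.9 kcal/mol; the exo nitro-bearing carbon at oxygen path, 13.3 kcal/mol; the endo nitro-bearing carbon at oxygen path, 14.9 kcal/mol.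

Now the four transition states. By bond order is meant the Wiberg bond order in the IAO basis, by charge the IAO charge, at B3LYP-D3(BJ)/def2-SVP. Along the new bonds, C1-C3 stands at 53% of its change in bond order at the transition state of the exo nitro-bearing carbon at oxygen path, and O7-C4 stands at 24% of its change in bond order. C1-C3 is further along than O7-C4 at the transition state of the exo nitro-bearing carbon at oxygen path, and the transition state of the exo nitro-bearing carbon at oxygen path is early. The exo path with the opposite pairing has its own two values: C1-C4 stands at 35% of its change in bond order at the transition state of the exo nitro-bearing carbon at carbon path, and O7-C3 stands at 45% of its change in bond order. The transition state of the exo nitro-bearing carbon at carbon path is early. Turning to the endo paths, C1-C3 stands at 54% of its change in bond order at the transition state of the endo nitro-bearing carbon at oxygen path, and O7-C4 stands at 25% of its change in bond order. C1-C3 is further along than O7-C4 at the transition state of the endo nitro-bearing carbon at oxygen path, and the transition state of the endo nitro-bearing carbon at oxygen path is early. In the remaining path, C1-C4 stands at 40% of its change in bond order at the transition state of the endo nitro-bearing carbon at carbon path, and O7-C3 stands at 44% of its change in bond order. At the transition state of the endo nitro-bearing carbon at carbon path, O7-C3 and C1-C4 are about equally far along, and the transition state of the endo nitro-bearing carbon at carbon path is central.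

The endo nitro-bearing carbon at carbon path is favoured over the exo nitro-bearing carbon at carbon path, of the paths computed. In the calculation, the barrier in electronic energy above the separated molecules at ωB97M-V/def2-TZVP//B3LYP-D3(BJ)/def2-SVP in the gas phase of the exo nitro-bearing carbon at carbon path lies 1.9 kcal/mol above that of the endo nitro-bearing carbon at carbon path. The four paths show a range of 6.9 kcal/mol between the lowest and the highest value of the barrier in electronic energy above the separated molecules at ωB97M-V/def2-TZVP//B3LYP-D3(BJ)/def2-SVP in the gas phase in the series.

On the exo paths the calculation places -0.40 e on O7 at the transition state of the exo nitro-bearing carbon at oxygen path and -0.42 e on O7 at the transition state of the exo nitro-bearing carbon at carbon path. On the endo paths it places -0.39 e on O7 at the transition state of the endo nitro-bearing carbon at oxygen path and -0.43 e on O7 at the transition state of the endo nitro-bearing carbon at carbon path. Does the charge on O7 go along with the barrier?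

Among the four paths, in every pair that differs in both, the lower barrier in electronic energy above the separated molecules at ωB97M-V/def2-TZVP//B3LYP-D3(BJ)/def2-SVP in the gas phase goes with the more negative charge on O7 at the transition state; in three further pairs the barrier differs though that charge does not.

Now the reaction energies. In rising order of the reaction energy in electronic energy between the separate, relaxed molecules of the two sides at ωB97M-V/def2-TZVP//B3LYP-D3(BJ)/def2-SVP in the gas phase: the endo nitro-bearing carbon at oxygen path, -38.7 kcal/mol, and the exo nitro-bearing carbon at oxygen path, -38.7 kcal/mol, about the same; the endo nitro-bearing carbon at carbon path, -36.3 kcal/mol, and the exo nitro-bearing carbon at carbon path, -36.1 kcal/mol, about the same. Does the reaction energy go along with the barrier?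

Among the four paths, in every pair that differs in both, the lower barrier in electronic energy above the separated molecules at ωB97M-V/def2-TZVP//B3LYP-D3(BJ)/def2-SVP in the gas phase goes with the higher reaction energy between the separate, relaxed molecules of the two sides; in two further pairs the barrier differs though the reaction energy does not.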